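Exam question: follow the step `O=C1CC[N+:8](=[CH2:4])[N-:7]1.c1cc([C:6]#[CH:2])co1>>O=C1CC[N:8]2[CH2:4][C:6](c3ccoc3)=[CH:2][N:7]12` from left to right, naming the bonds that change, and give the position of the transition state and the height of the barrier.

The first partner, `[CH2:4]=[N+:8]1CCC(=O)[N-:7]1`, is a five-membered ring with two adjacent nitrogen atoms and a carbonyl group. N7 carries the formal negative charge and is bonded to the carbonyl carbon. N8 carries the formal positive charge and is joined by a double bond to C4, a methylene carbon outside the ring. The second partner, `[CH:2]#[C:6]c1ccoc1`, is a terminal alkyne: C2 bears one hydrogen, and C6 bears a furan ring.

The drawing joins these atoms in pairs. C4-C6 is a new bond, and N7-C2 is a new bond. C4-N8 drops to a single bond, and C6-C2 goes from a triple bond as drawn to a double bond. The product, `O=C1CC[N:8]2[CH2:4][C:6](c3ccoc3)=[CH:2][N:7]12`, consists of two five-membered rings that share the nitrogen-nitrogen bond. In it the carbonyl group stays on N7, and the furan ring stays on C6.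

The step drawn here, read from left to right, is a 1,3-dipolar cycloaddition of an azomethine imine to an alkyne. The path runs in one stage.

Two conventions apply from here on. To begin with, unless the sentence names something else, read every energy as electronic energy at B3LYP-D3(BJ)/def2-SVP in the gas phase and every barrier as measured from the complex of the two partners. Bond orders are Wiberg bond orders in the IAO basis and charges are IAO charges.

Where on the path does the transition state lie? The transition state is reached at 40% of the stretch of the path in which the bonds change. The atoms to look at there are C4 and C6 on one side, N7 and C2 on the other. At 40% of the stretch of the path in which the bonds change, the electronic energy at B3LYP-D3(BJ)/def2-SVP in the gas phase is 14.5 kcal/mol above the complex of the two partners, with C4-C6 at 2.28 Å (bond order 0.31), N7-C2 at 2.19 Å (0.29).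

How far have the bond changes come at this point? Judged by how far the bond changes have come at the transition state, 28% on average (under 40% early, over 60% late), the transition state is early; the per cent of the stretch says where it lies on the way, which is another measure.

How high is the barrier? The calculation gives a barrier of 14.5 kcal/mol above the complex of the two partners, in electronic energy at B3LYP-D3(BJ)/def2-SVP in the gas phase. Right beside it stands a barrier of 17.1 kcal/mol above the complex of the two partners, in electronic energy at ωB97M-V/def2-TZVP//B3LYP-D3(BJ)/def2-SVP in the gas phase.

C4-C6 and N7-C2 are then the bonds to read once more, near the close of the stretch. At 99% of the stretch of the path in which the bonds change, the electronic energy at B3LYP-D3(BJ)/def2-SVP in the gas phase is 37.0 kcal/mol below the complex of the two partners, with C4-C6 at 1.56 Å (bond order 0.97), N7-C2 at 1.48 Å (1.02). At 99% of that stretch the path is not yet at its end: the energy there lies 17.4 kcal/mol above the minimum at the product end of the path. The whole step has a reaction energy of -54.4 kcal/mol between the minima at the two ends of the path, in electronic energy at B3LYP-D3(BJ)/def2-SVP in the gas phase.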